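The bonds to be made and broken are named by the atom labels of the reaction as drawn, `CO[c:2]1c(=O)o[cH:7][cH:5][cH:6]1.CO[C:4]#[C:8]C>>CO[C@:2]12C(=O)O[C@H:7]([CH:5]=[CH:6]1)[C:4](OC)=[C:8]2C`. As drawn, from left to right, this step is a Diels-Alder reaction of a 2-pyrone with an alkyne. Two bonds form, C2-C8 and C7-C4, and no connection between two atoms breaks. The pyrone is a six-membered ring of five carbons and one oxygen; the ring oxygen is bonded to C7 and to the carbonyl carbon, and the carbonyl carbon is bonded to C2. The alkyne is an open chain whose triple bond joins C4 and C8. The right side holds one molecule, a bicyclic lactone with C2 and C7 as its bridgeheads and three bridges of two atoms each between them: the carbonyl carbon with the ring oxygen, C6 with C5, and C8 with C4. With alternating bonds drawn in the pyrone ring, C2-C6 and C5-C7 are double on the left; each drops to a single bond, and C6-C5 rises to a double bond. The C8-C4 triple bond becomes a double bond. C2 carries a methoxy group and C7 a hydrogen. C4 carries a methoxy group and C8 a methyl group. By reaction energy is meant the difference between the separate, relaxed molecules of the two sides; one set of geometries, optimised at B3LYP-D3(BJ)/def2-SVP, serves both levels; the comparison is of electronic energies in the gas phase. The reaction energy of this step is -28.9 kcal/mol at B3LYP/def2-SVP, -39.4 kcal/mol at B3LYP-D3(BJ)/def2-SVP, a shift of -10.5 kcal/mol. Within the class, over 389 counted steps, the median shift is -9.0 kcal/mol, with eight of ten between -10.6 kcal/mol and -7.8 kcal/mol; this step, one of those counted, lies inside that span. On a further step of the class, the class's rule gives its reaction energy at B3LYP-D3(BJ)/def2-SVP as the one at B3LYP/def2-SVP less 9.0 kcal/mol, with a margin of 1.6 kcal/mol, that span's farthest reach from its median; the margin tells how well the one level can stand in for the other in this class, not how accurate either is. For this step the rule yields -28.9 kcal/mol less 9.0 kcal/mol, that is -37.9 kcal/mol; the calculation at B3LYP-D3(BJ)/def2-SVP has -39.4 kcal/mol, 1.5 kcal/mol away, inside the margin.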